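Start with what sits on the atoms that have to join. The alkene `c1ccc(C[CH:5]=[CH2:9])cc1` carries a benzyl group on C5, while C9 is a methylene end. In `[CH:4]#[N+:8][CH2-:3]`, C4 is a carbon with one hydrogen, triple-bonded to the positively charged N8, and C3 is a methylene end with a formal negative charge. The step as drawn is `[CH:4]#[N+:8][CH2-:3].c1ccc(C[CH:5]=[CH2:9])cc1>>c1ccc(C[C@H:5]2[CH:4]=[N:8][CH2:3][CH2:9]2)cc1`.

As drawn, from left to right, this step is a 1,3-dipolar cycloaddition of a nitrile ylide to an alkene.

C4-C5 and C3-C9 are the two new bonds, and C5-C9 drops to a single bond. The product is a ring of five atoms, with a carbon-nitrogen double bond and the benzyl group on the ring.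

As someone deciding whether to try this, I have plain questions. How high is the climb to the saddle point? Which number deserves the name "the barrier"? How much does that number move when the way of counting changes? And where does the step end up?

One convention comes before any number: unless something else is named, an energy here is an electronic energy at ωB97M-V/def2-TZVP on geometries from B3LYP-D3(BJ)/def2-SVP in the gas phase and a barrier is counted from the separated molecules. The saddle point of this step has a barrier of 7.2 kcal/mol above the separated molecules, in electronic energy at ωB97M-V/def2-TZVP//B3LYP-D3(BJ)/def2-SVP in the gas phase.

The structure stays the same from here on, and only the way of counting its energy changes. The next rung up the ladder is a barrier of 8.6 kcal/mol above the separated molecules, in electronic energy with zero-point energy at ωB97M-V/def2-TZVP//B3LYP-D3(BJ)/def2-SVP in the gas phase. The enthalpy comes in as a barrier of 7.9 kcal/mol above the separated molecules, in enthalpy at ωB97M-V/def2-TZVP//B3LYP-D3(BJ)/def2-SVP in the gas phase.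

The quantity that enters the rate constant in transition-state theory is the difference between the saddle point and the starting molecules at a chosen temperature and standard state.

For this step the calculation arrives at a barrier of 20.4 kcal/mol above the separated molecules, in free energy (harmonic, 1 atm) at ωB97M-V/def2-TZVP//B3LYP-D3(BJ)/def2-SVP in the gas phase. The treatment of the low modes is the next choice, and it gives a barrier of 21.0 kcal/mol above the separated molecules, in free energy (low modes after Grimme, 1 atm) at ωB97M-V/def2-TZVP//B3LYP-D3(BJ)/def2-SVP in the gas phase.

The standard state is the remaining choice. The harmonic treatment there comes to a barrier of 18.5 kcal/mol above the separated molecules, in free energy (harmonic, 1 M) at ωB97M-V/def2-TZVP//B3LYP-D3(BJ)/def2-SVP in the gas phase. The low-mode treatment comes to a barrier of 19.1 kcal/mol above the separated molecules, in free energy (low modes after Grimme, 1 M) at ωB97M-V/def2-TZVP//B3LYP-D3(BJ)/def2-SVP in the gas phase.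

Now the end of the path. The step has a -64.0 kcal/mol reaction energy between the minima at the two ends of the path, in electronic energy at B3LYP-D3(BJ)/def2-SVP in the gas phase. The same step has a -71.3 kcal/mol reaction energy between the minima at the two ends of the path, in electronic energy at ωB97M-V/def2-TZVP//B3LYP-D3(BJ)/def2-SVP in the gas phase.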